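I start with what is drawn. The ethyl case is `CC[c:9]1o[cH:1][cH:8][cH:7]1.Fc1cc(F)cc([CH:4]=[O:3])c1>>CC[C@@:9]12O[C@@H:1]([CH:8]=[CH:7]1)[O:3][C@H:4]2c1cc(F)cc(F)c1`. The methoxy case is `CO[c:9]1o[cH:1][cH:8][cH:7]1.Fc1cc(F)cc([CH:4]=[O:3])c1>>CO[C@@:9]12O[C@@H:1]([CH:8]=[CH:7]1)[O:3][C@H:4]2c1cc(F)cc(F)c1`. A furan ring meets an aldehyde with a difluorophenyl ring on C4. The one change sits on C9: ethyl in one member, methoxy in the other. C9 is a reacting atom, so the group stands right on the new framework. Two bonds form: C9-C4 and C1-O3. C4-O3 drops to a single bond. C9-C7 and C8-C1 drop to single bonds, and C7-C8 rises to a double bond. The reacting atoms form a ring of six atoms, endo in both members.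

What should the swap on C9 do? The forecaster reasoned that ethyl would be only a weak donor. It reasoned that positive charge would gather around C9 and the ring oxygen. It thought that the methoxy oxygen would spread that charge through its lone pair. It also thought that methoxy would be the smaller group along the line of approach. The forecaster expected the methoxy member to have the lower barrier, and it guessed a size for the gap.

For the energies, unless something else is named, barriers are counted from the separated molecules and given in electronic energy, in the gas phase, at ωB97M-V/def2-TZVP//B3LYP-D3(BJ)/def2-SVP. On the order of the two members, the blind forecast that the methoxy member would have the lower barrier does not hold: the barrier in electronic energy above the separated molecules at ωB97M-V/def2-TZVP//B3LYP-D3(BJ)/def2-SVP in the gas phase for the methoxy member, 23.1 kcal/mol, is higher than that for the ethyl member, 21.8 kcal/mol. The blind forecast of 3.0 kcal/mol for the gap by which the methoxy member would lie below the other, both barriers taken in electronic energy above the separated molecules at ωB97M-V/def2-TZVP//B3LYP-D3(BJ)/def2-SVP in the gas phase, came out 4.3 kcal/mol too large. Now the gap itself: the barrier in electronic energy above the separated molecules at ωB97M-V/def2-TZVP//B3LYP-D3(BJ)/def2-SVP in the gas phase of the ethyl member lies 1.3 kcal/mol below that of the methoxy member.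

Now I look inside each transition state. By bond order is meant the Wiberg bond order in the IAO basis, by charge the IAO charge, at B3LYP-D3(BJ)/def2-SVP. I go to the atom that carries the group. At C9, the charge on C9 at the transition state of the methoxy member, 0.35 e, is more positive than that at the transition state of the ethyl member, 0.18 e. The other end of that new bond is C4. The methoxy member shows C4 with a charge of 0.09 e at the transition state of the methoxy member. The ethyl member shows C4 with a charge of 0.11 e at the transition state of the ethyl member.

Next come C1-O3 and the evenness of the two bonds: the two members are about the same in the mean share of their change in bond order that the two forming bonds have made, the charge on C1, the charge on O3 and the synchronicity, all at the transition state. I place each saddle point on its path: the transition state is central in both members.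

Where does the step end? The reaction energy in electronic energy between the separate, relaxed molecules of the two sides at ωB97M-V/def2-TZVP//B3LYP-D3(BJ)/def2-SVP in the gas phase for the methoxy member, -1.4 kcal/mol, is lower than that for the ethyl member, 1.2 kcal/mol.

One check remains on the two barriers, and the barrier in electronic energy above the separated molecules at B3LYP-D3(BJ)/def2-SVP in the gas phase for the methoxy member, 21.6 kcal/mol, and that for the ethyl member, 21.5 kcal/mol, are about the same.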